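`[CH2:3]=[CH:9][CH:5]=[CH2:6].C[N:4]=[O:1]`

Notes to self on the bookkeeping of this step. C3-N4 forms and C6-O1 forms: those are the two new bonds, one at each methylene end of the diene `[CH2:3]=[CH:9][CH:5]=[CH2:6]`, both going to the nitrogen-oxygen unit of `C[N:4]=[O:1]`. Nothing breaks outright. C3-C9 drops to a single bond, C5-C6 drops to a single bond, N4-O1 drops to a single bond, and C9-C5 rises to a double bond. With labels the whole thing is `[CH2:3]=[CH:9][CH:5]=[CH2:6].C[N:4]=[O:1]>>C[N:4]1[CH2:3][CH:9]=[CH:5][CH2:6][O:1]1`. The product `C[N:4]1[CH2:3][CH:9]=[CH:5][CH2:6][O:1]1` is a ring of six atoms as drawn, with the methyl group still on N4 and the one remaining carbon-carbon double bond across from the nitrogen-oxygen link.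

At the saddle point the reacting atoms form a ring of six atoms, and the approach is endo. The saddle point and the minima on both sides were optimised at B3LYP-D3(BJ)/def2-SVP in the gas phase. The other two levels are single points on those structures, with nothing reoptimised.

Questions I want answered when I come back to this page. How high is the barrier at the level of the geometries? What does each of the other two levels do to that number, and by how much? Do the reaction energies spread as widely as the barriers do?

Convention before any energy: barriers are counted from the separated molecules; unless something else is named they are given in electronic energy, in the gas phase, at B3LYP-D3(BJ)/def2-SVP.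

Shifts come ahead of the absolute values, one level after the other. For the Minnesota-type level, set against B3LYP-D3(BJ)/def2-SVP, M06-2X/def2-TZVP//B3LYP-D3(BJ)/def2-SVP raises the barrier, counted from the separated molecules, by 7.8 kcal/mol, both in electronic energy in the gas phase. For the remaining level, set against B3LYP-D3(BJ)/def2-SVP, PBE0-D3(BJ)/def2-TZVP//B3LYP-D3(BJ)/def2-SVP raises the barrier, counted from the separated molecules, by 2.5 kcal/mol, both in electronic energy in the gas phase.

Now the barriers themselves, starting with the level of the geometries and then in the order used for the shifts. In the calculation, the barrier in electronic energy above the separated molecules in the gas phase, always with the saddle point and the minima on both sides as optimised at B3LYP-D3(BJ)/def2-SVP, comes to 4.5 kcal/mol at B3LYP-D3(BJ)/def2-SVP, 12.4 kcal/mol at M06-2X/def2-TZVP and 7.0 kcal/mol at PBE0-D3(BJ)/def2-TZVP.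

The reaction energies get a paragraph of their own, same order again. At the level of the geometries the computed value is a -36.1 kcal/mol reaction energy in electronic energy between the separate, relaxed molecules of the two sides at B3LYP-D3(BJ)/def2-SVP in the gas phase. The next single point yields a -36.9 kcal/mol reaction energy in electronic energy between the separate, relaxed molecules of the two sides at M06-2X/def2-TZVP//B3LYP-D3(BJ)/def2-SVP in the gas phase. The remaining entry for the ring closure is a -38.2 kcal/mol reaction energy in electronic energy between the separate, relaxed molecules of the two sides at PBE0-D3(BJ)/def2-TZVP//B3LYP-D3(BJ)/def2-SVP in the gas phase.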